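Student: If I quote a barrier for this loss of carbon monoxide, how far does the number depend on the level I name?

Tutor: Let us start with the bonds. In `[H]/[N:5]=[C:1](\C)[NH:9][CH:2]=[O:7]` the formyl carbon C2 carries the hydrogen H2 and the oxygen O7, and it is tied through N9 to the amidine carbon C1, which bears the imine nitrogen N5 and a methyl group. To reach `[O+:7]#[C-:2]` and `C[C+:1]([NH2:5])[NH-:9]`, N5-H2 forms, C2-H2 breaks and N9-C2 breaks. The hydrogen thus passes from the formyl carbon to the imine nitrogen, and C2 leaves with O7 alone. In the drawings C1-N5 drops to a single bond.

At the saddle point five of the six named atoms form a ring: H2, N5, C1, N9 and C2. The remaining atom, O7, stands outside that ring, and so does the changing bond C2-O7.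

The saddle point and the minima on both sides of it were optimised at B3LYP-D3(BJ)/def2-SVP in the gas phase. The other three levels are single points on those geometries. That leaves your question in a sharper form. What does leaving out the dispersion correction do to the barrier? What does each of the two levels with the triple-zeta basis set do to it?

A convention comes before any energy: barriers are counted from the minimum at the reactant end of the path; unless something else is named they are given in electronic energy, in the gas phase, at B3LYP-D3(BJ)/def2-SVP.

Now the shifts, level by level. For the uncorrected counterpart of the geometry's own level, in electronic energy in the gas phase, the change from B3LYP-D3(BJ)/def2-SVP to B3LYP/def2-SVP//B3LYP-D3(BJ)/def2-SVP moves the barrier, counted from the minimum at the reactant end of the path, by 0.0 kcal/mol, which counts as about the same. Next comes the first level with the triple-zeta basis set: in electronic energy in the gas phase, the change from B3LYP-D3(BJ)/def2-SVP to M06-2X/def2-TZVP//B3LYP-D3(BJ)/def2-SVP raises the barrier, counted from the minimum at the reactant end of the path, by 1.5 kcal/mol. For the remaining level, in electronic energy in the gas phase, the change from B3LYP-D3(BJ)/def2-SVP to ωB97M-V/def2-TZVP//B3LYP-D3(BJ)/def2-SVP moves the barrier, counted from the minimum at the reactant end of the path, by 0.6 kcal/mol, which counts as about the same.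

How high, then, is the barrier in each case? Taking the levels in the same order, on the geometries optimised at B3LYP-D3(BJ)/def2-SVP, the saddle point's and those of the minima on both sides, the barrier in electronic energy above the minimum at the reactant end of the path in the gas phase comes to 42.4 kcal/mol at B3LYP-D3(BJ)/def2-SVP, 42.5 kcal/mol at B3LYP/def2-SVP, 43.9 kcal/mol at M06-2X/def2-TZVP and 43.0 kcal/mol at ωB97M-V/def2-TZVP.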